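`O=C(NCCCCc1ccccc1)[NH:7][C@H:6]1[CH2:8][CH2:4][C@H:5]([OH:2])[CH2:3][C@H:9]1[CH3:1]`

A methyl group C1 on C9, a hydroxyl O2 on C5 and a urea nitrogen N7 on C6 border the moving part of this molecule, and a phenylbutyl chain runs off the far end of the urea. The drawing is this: `O=C(NCCCCc1ccccc1)[NH:7][C@H:6]1[CH2:8][CH2:4][C@H:5]([OH:2])[CH2:3][C@H:9]1[CH3:1]`. What does it take for this ring to move? The moving part is the ring itself, C9-C3-C5-C4-C8-C6, and it carries the methyl, the hydroxyl and the urea nitrogen along. The motion is a cyclohexane ring leaving its chair. The chain beyond the urea stays outside the moving part. A neural network potential, OrbMol v2, supplied both geometries and energies. C1 on C9 is equatorial, O2 on C5 is axial and N7 on C6 is axial in the starting chair. A chair with an axial group need not be the lower of the ring's two chairs.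

The forecaster began from plain cyclohexane, taking its chair-to-twist-boat climb and its twist-boat energy as reference values to adjust for this starting chair. The forecaster judged this chair uncomfortable, with N7 and O2 on opposite faces each pressing on ring hydrogens and the methyl gauche to N7, though none of these contacts looked severe. Some of that strain seemed likely to ease as the ring flattened and twisted, with N7 and O2 swinging outward, while the methyl seemed likely to give a little of the gain back. The arrangement of O2 and N7 ruled out a direct hydrogen bond across the ring, and the long phenylbutyl urea chain seemed set to go along for the ride. Torsional strain at the top still looked dominant, and the eclipsing around C9-C6 with its substituents looked a little costly. The forecaster therefore placed the barrier slightly below the parent value and the end form a bit lower than the parent twist-boat.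

Here is what the calculation found, point by point. From the chair the ring goes over to a twist-boat. At the top the ring's puckering amplitude comes to 0.57 Å; it is 0.56 Å in the chair and 0.77 Å in the twist-boat. Numbers mean electronic energy, gas phase, with barriers from the starting form. The ring pays a barrier of 10.2 kcal/mol to reach the top. Only one starting conformer was followed. The guess for the barrier, 9.5 kcal/mol, lay 0.7 kcal/mol too low. The potential's training target was ωB97M-V/def2-TZVPD, which it reproduces approximately. The second minimum sits 4.3 kcal/mol above the first, and the twist-boat faces a barrier of 5.9 kcal/mol for the way back. The forecast of 4.3 kcal/mol for end minus start met the computed value. This is the first leg of a ring inversion; the way on to the other chair was not computed.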